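What do the two changing bonds look like at the transition state of the step `[O-:2]c1nn(C)cc1C(Nc1cc(C(F)(F)F)cc(C(F)(F)F)c1)=O.[CH3:8][Cl:3]>>[CH3:8][O:2]c1c(C(=O)Nc2cc(C(F)(F)F)cc(c2)C(F)(F)F)cn(n1)C.[Cl-:3]`, and how high is its barrier?

O2-C8 has to form and C8-Cl3 has to break. The change drawn is a halide displacement at carbon by an aryloxide. The substrate has a five-membered ring with two neighbouring nitrogens, one of them bearing a methyl group. O2, the formally negative oxygen, stands on a carbon of that ring, next to the nitrogen without the methyl group. The other carbon beside it carries an amide, whose nitrogen bears a phenyl ring with two trifluoromethyl groups. C8 is a methyl carbon, with three hydrogens and Cl3 on it. In the product O2 bears C8, and Cl3 is a chloride ion.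

How long are the two bonds at the transition state? The optimised structure has 1.97 Å for O2-C8 and 2.28 Å for C8-Cl3 in the transition structure. For comparison, the calculation shows a C8-Cl3 distance of 1.81 Å at the path's reactant end and O2-C8 at 1.46 Å at the path's product end.

How much bonding do these distances carry? For these numbers, charges and Wiberg bond orders come from GFN2-xTB. The calculation assigns O2-C8 with a bond order of 0.38 in the transition state and C8-Cl3 with a bond order of 0.50.

Which partner gives up electrons there? The substrate has given up charge at the transition state, and the chloromethane has taken up charge at the transition state.

How high is the step? Turning to energies, barriers start from the complex of both partners, in gas-phase free energy (low modes after Grimme, 298 K, 1 atm), unless noted. Both geometries and energies were taken from the neural network potential OrbMol v2. The step faces a 20.4 kcal/mol barrier in the calculation. The path began from a single starting conformer. The potential mimics ωB97M-V with def2-TZVPD.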